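Which bonds have to be made and broken, between which labelled atoms, in the step `C[C:6]#[C:2]C.c1ccc2c(c1)O[B:3]([Cl:8])O2>>C/[C:6](=[C:2](\C)[Cl:8])[B:3]1Oc2ccccc2O1`?

As drawn, from left to right, this step is a haloboration of an alkyne, boron and the halogen adding to one side over four centres.

Two bonds form, C6-B3 and C2-Cl8, and one breaks, B3-Cl8. The triple bond C6-C2 drops to a double bond. On the left stand two molecules. One is an alkyne of four carbons, `C[C:6]#[C:2]C`, with a methyl group on each of C6 and C2. The other, `[Cl:8][B:3]1Oc2ccccc2O1`, is a boron chloride: B3 carries Cl8 and two oxygen atoms, and a five-membered ring runs through B3, both oxygens and two neighbouring carbons of a benzene ring. On the right stands one molecule, `C/[C:2]([Cl:8])=[C:6](\C)[B:3]1Oc2ccccc2O1`, an alkene with four substituents on C6-C2. C6 bears a methyl group and B3. C2 bears a methyl group and Cl8. As drawn, B3 and Cl8 stand cis across the double bond, and the two methyl groups stand cis on its other side. C6 and C2 carry the same group, so exchanging the roles of these two atoms leads to the same product.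

A single level serves throughout, B3LYP-D3(BJ)/def2-SVP in the gas phase, for geometries and harmonic frequencies too; both reaction energies are taken between the separate, relaxed molecules of the two sides, the reactant side's energy being taken off the product side's; in this class two molecules become one. The electronic reaction energy of this step, -16.3 kcal/mol, becomes -13.7 kcal/mol with zero-point energy: the correction amounts to +2.6 kcal/mol. Every vibration keeps some energy even at absolute zero, its zero-point energy; one molecule made from two has more vibrations than the two had together. Over 22,029 computed steps of every class in which two molecules become one (up to 28 non-hydrogen atoms), the median correction is +4.5 kcal/mol, four in five from +3.4 kcal/mol to +5.6 kcal/mol; so a step of no known class is estimated by its electronic reaction energy plus 4.5 kcal/mol, with 1.1 kcal/mol as the margin. That margin comes from the classes counted, most of them cycloadditions, and holds less often outside them. Narrowed to this class (62 counted steps) the median correction is +2.7 kcal/mol and four in five fall between +2.4 kcal/mol and +3.1 kcal/mol; this step's own correction lies inside that range. The class's rule gives a further step's reaction energy with zero-point energy as its electronic reaction energy plus 2.7 kcal/mol, give or take 0.4 kcal/mol, as far as that range reaches from the median; what the margin covers is the correction's spread, not the error of a reaction energy. Here the rule by the count of molecules yields -11.8 kcal/mol and the calculation -13.7 kcal/mol: a gap of 1.9 kcal/mol, outside that rule's margin of 1.1 kcal/mol. The class's rule on this step: -16.3 kcal/mol plus 2.7 kcal/mol gives -13.6 kcal/mol, 0.1 kcal/mol from the computed -13.7 kcal/mol, inside the class's margin of 0.4 kcal/mol; of the two the class's rule lands nearer.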